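Student: For `C[C:1](C)(c1cccc([N+](=O)[O-])c1)[C:8](=[O:9])[N-:5][Cl:2]>>C[C:1](C)(c1cccc([N+](=O)[O-])c1)[N:5]=[C:8]=[O:9].[Cl-:2]`, what number do people mean when they say "the barrier"?

Tutor: Start with the bonds. C1-N5 forms, while C1-C8 and N5-Cl2 break: one new bond and two lost. C8-N5 rises to a double bond. Read the two sides of the arrow and you can trace each atom. On the left, C1 carries two methyl groups and a benzene ring with a nitro group, and it is joined to the carbonyl carbon C8; N5 stands between C8 and the chlorine and bears the negative charge. On the right, C1 is bonded to N5, C8 lies between N5 and O9, and the chlorine has gone off as chloride, which now holds the negative charge.

As drawn, from left to right, this step is a Hofmann rearrangement of an N-haloamide anion to an isocyanate and a halide ion.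

Between the two sides of the arrow lies a saddle point, and your question is about the height of that point. Three things are open. How high is it? From where do we count? What happens to the number when the energy comes from another level of theory on the same structures?

We need a convention before any number: unless something else is named, an energy here is an electronic energy at ωB97M-V/def2-TZVP on geometries from B3LYP-D3(BJ)/ma-def2-SVP (with p functions on hydrogen) in a conductor-like polarizable continuum model of water and a barrier is counted from the reactant at its lowest located minimum; the geometries were optimised in that medium too. The calculation finds a 22.3 kcal/mol barrier in electronic energy above the reactant at its lowest located minimum at ωB97M-V/def2-TZVP//B3LYP-D3(BJ)/ma-def2-SVP (with p functions on hydrogen) in a conductor-like polarizable continuum model of water for this step.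

Now the zero. The left side of the arrow is one anion, so there are no two partners to pull apart and no complex to count from. The path does have a minimum at its reactant end, and that is a starting point of its own. Counted from there, the step has a 22.3 kcal/mol barrier in electronic energy above the minimum at the reactant end of the path at ωB97M-V/def2-TZVP//B3LYP-D3(BJ)/ma-def2-SVP (with p functions on hydrogen) in a conductor-like polarizable continuum model of water.

Then the method behind the energy. Level after level on the same structures (the saddle point and the minima on both sides, from B3LYP-D3(BJ)/ma-def2-SVP (with p functions on hydrogen)), the barrier in electronic energy above the reactant at its lowest located minimum in a conductor-like polarizable continuum model of water reads 13.5 kcal/mol at B3LYP-D3(BJ)/ma-def2-SVP (with p functions on hydrogen), 14.7 kcal/mol at B3LYP-D3(BJ)/def2-TZVP, 22.2 kcal/mol at M06-2X/def2-TZVP, 21.3 kcal/mol at ωB97X-D/def2-TZVP and 22.3 kcal/mol at ωB97M-V/def2-TZVP.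

Last, where the step leads. The step shows a reaction energy of -39.6 kcal/mol in electronic energy between the minima at the two ends of the path at ωB97M-V/def2-TZVP//B3LYP-D3(BJ)/ma-def2-SVP (with p functions on hydrogen) in a conductor-like polarizable continuum model of water. The calculation also gives a reaction energy of -46.9 kcal/mol in electronic energy between the minima at the two ends of the path at B3LYP-D3(BJ)/ma-def2-SVP (with p functions on hydrogen) in a conductor-like polarizable continuum model of water.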